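Question: which bonds change in the step `O=[C:7]1[CH2:9][C@@:5](c2cc(F)cc(F)c2)(C(F)(F)F)[O:2]1>>O=[C:7]=[O:2].Fc1cc(F)cc([C:5](C(F)(F)F)=[CH2:9])c1`, and what stands on each of its two sides?

The step drawn here, read from left to right, is a loss of carbon dioxide from a beta-lactone ([2+2] cycloreversion to an alkene).

C5 carries a trifluoromethyl group and a difluorophenyl ring, whose two fluorine atoms stand meta to the point of attachment. C5 bears no hydrogen and is a stereocentre as drawn. Next to it lies C9, a methylene group. C7 is a carbonyl carbon, and its exocyclic oxygen atom has no label. The reactant is one molecule built on a four-membered ring of three carbon atoms and one oxygen atom. Within that ring, O2 joins C5 to C7, and C9 joins C7 to C5.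

The product side holds two molecules. One is carbon dioxide, in which C7 stands between O2 and the unlabelled oxygen atom. The other is an alkene, with C9 as its methylene end and C5 as its substituted end. Every atom of the reactant appears in one of these two products: C7 and both oxygen atoms in carbon dioxide, all the others in the alkene.

Two bonds break: C9-C7 breaks, and C5-O2 breaks. The four-membered ring is gone on the product side. No pair of atoms is newly joined there; what is new is a second bond between atoms already bonded in the reactant. C9-C5 rises to a double bond, and O2-C7 rises to a double bond. O2 is bonded to C7 alone in the product. The alkene, with its double bond at C5, has no stereocentre.

Both reaction energies are differences between the separate, relaxed molecules of the two sides, product side less reactant side; a single level serves throughout, B3LYP-D3(BJ)/def2-SVP in the gas phase, for geometries and harmonic frequencies too; the class is one in which one molecule becomes two. This step's reaction energy: -10.6 kcal/mol in electronic energy, -12.8 kcal/mol with zero-point energy; the correction is -2.2 kcal/mol. The correction is a change in zero-point energy, the energy that every vibration keeps even at absolute zero: two molecules made from one have fewer vibrations together than the one had. Across all classes, over 8,144 computed steps in which one molecule becomes two (none larger than 24 non-hydrogen atoms), the correction has a median of -3.8 kcal/mol, and four in five lie between -5.0 kcal/mol and -2.4 kcal/mol; so a step of no known class is estimated by its electronic reaction energy less 3.8 kcal/mol, with 1.4 kcal/mol as the margin. Narrowed to this class (172 counted steps) the median correction is -2.6 kcal/mol and four in five fall between -3.2 kcal/mol and -2.3 kcal/mol; this step's own correction lies over that range. Knowing the class sharpens the estimate: take 2.6 kcal/mol off the electronic reaction energy of a further step to reach the one with zero-point energy, margin 0.6 kcal/mol, that range's farthest reach from its median; it is the correction's spread that the margin measures: how accurate the reaction energy is at this level is another matter. For this step the coarser estimate is -14.4 kcal/mol, the computed value -12.8 kcal/mol: 1.6 kcal/mol away, outside the coarser rule's margin of 1.4 kcal/mol. The class's rule, worked likewise: -10.6 kcal/mol less 2.6 kcal/mol gives -13.2 kcal/mol, 0.4 kcal/mol from the computed -12.8 kcal/mol, inside the class's margin of 0.6 kcal/mol; the nearer estimate is the class's; since the class's margin is the longer side of the class's range, a step beyond the end nearer the median can still lie inside that margin.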